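`CS/[CH:6]=[CH:1]/[CH:9]=[CH2:8].c1cncc(C[CH:7]=[O:4])c1`

A methylthio group stands on C6 in `CS/[CH:6]=[CH:1]/[CH:9]=[CH2:8].c1cncc(C[CH:7]=[O:4])c1>>CS[C@@H:6]1[CH:1]=[CH:9][CH2:8][O:4][C@H:7]1Cc1cccnc1`. C6 is one end of the chain of C6, C1, C9 and C8, and the other end, C8, is a bare methylene. The aldehyde carbon C7 bears one hydrogen and a pyridylmethyl group, and O4 is its carbonyl oxygen.

As drawn, from left to right, this step is a hetero-Diels-Alder reaction of a diene with a heterodienophile.

What must change? C6-C7 and C8-O4 form, so a ring of six atoms closes. C1-C9 rises to a double bond, while C6-C1, C9-C8 and C7-O4 each drop to a single bond.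

What could one foresee from this? The forecaster reasoned that the methylthio group would act as a strong electron donor. It thought the aldehyde carbonyl would be only a modest electrophile with no acid to polarise it. The forecaster concluded that the donor should ease the climb, but not as far as a proper push-pull pairing would. The forecaster reasoned that two pi bonds would give way to two sigma bonds in a new ring, so the step should release energy. It expected somewhat less release than from an all-carbon counterpart, because the new carbon-oxygen sigma bond should gain less over the carbonyl pi bond.

How high is the barrier? The setting, unless another is named: electronic energy, ωB97M-V/def2-TZVP//B3LYP-D3(BJ)/def2-SVP, the gas phase, with a barrier measured from the separated molecules. This step's numbers are for its exo transition state. The saddle point then stands at a barrier that comes to 24.8 kcal/mol in electronic energy above the separated molecules at ωB97M-V/def2-TZVP//B3LYP-D3(BJ)/def2-SVP in the gas phase. The blind forecast of 24.0 kcal/mol for the barrier in electronic energy above the separated molecules at ωB97M-V/def2-TZVP//B3LYP-D3(BJ)/def2-SVP in the gas phase turned out 0.8 kcal/mol too low, which counts as a hit.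

What happens to that figure in other kinds of energy? The first move brings a barrier that comes to 27.5 kcal/mol in electronic energy with zero-point energy above the separated molecules at ωB97M-V/def2-TZVP//B3LYP-D3(BJ)/def2-SVP in the gas phase. Next comes a barrier that comes to 26.3 kcal/mol in enthalpy above the separated molecules at ωB97M-V/def2-TZVP//B3LYP-D3(BJ)/def2-SVP in the gas phase. The calculation then arrives at a barrier that comes to 42.3 kcal/mol in free energy (harmonic, 1 atm) above the separated molecules at ωB97M-V/def2-TZVP//B3LYP-D3(BJ)/def2-SVP in the gas phase. At the level of the geometries, the barrier, counted from the separated molecules, rises by 17.5 kcal/mol when free energy (harmonic, 1 atm) takes the place of electronic energy at B3LYP-D3(BJ)/def2-SVP in the gas phase. A change of standard state brings a barrier that comes to 40.4 kcal/mol in free energy (harmonic, 1 M) above the separated molecules at ωB97M-V/def2-TZVP//B3LYP-D3(BJ)/def2-SVP in the gas phase.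

The treatment of low modes after Grimme places each vibration's entropy between that of a harmonic oscillator and that of a free rotor, nearer the rotor the softer the vibration, while zero-point energy and enthalpy stay harmonic. This treatment gives a barrier that comes to 42.8 kcal/mol in free energy (low modes after Grimme, 1 atm) above the separated molecules at ωB97M-V/def2-TZVP//B3LYP-D3(BJ)/def2-SVP in the gas phase. Its counterpart at the other standard state is a barrier that comes to 40.9 kcal/mol in free energy (low modes after Grimme, 1 M) above the separated molecules at ωB97M-V/def2-TZVP//B3LYP-D3(BJ)/def2-SVP in the gas phase.

What does each method give for the same structures? The barrier in electronic energy above the separated molecules in the gas phase, always with the saddle point and the minima on both sides as optimised at B3LYP-D3(BJ)/def2-SVP, comes to 18.3 kcal/mol at B3LYP-D3(BJ)/def2-SVP, 22.6 kcal/mol at M06-2X/6-311+G(d,p), 24.8 kcal/mol at M06-2X/def2-TZVP, 20.5 kcal/mol at PBE0-D3(BJ)/def2-TZVP and 24.8 kcal/mol at ωB97M-V/def2-TZVP. Set against the geometries' own level, going from B3LYP-D3(BJ)/def2-SVP to PBE0-D3(BJ)/def2-TZVP//B3LYP-D3(BJ)/def2-SVP, in electronic energy in the gas phase, raises the barrier, counted from the separated molecules, by 2.2 kcal/mol. Likewise, going from B3LYP-D3(BJ)/def2-SVP to M06-2X/6-311+G(d,p)//B3LYP-D3(BJ)/def2-SVP, in electronic energy in the gas phase, raises the barrier, counted from the separated molecules, by 4.3 kcal/mol. In the same way, going from B3LYP-D3(BJ)/def2-SVP to M06-2X/def2-TZVP//B3LYP-D3(BJ)/def2-SVP, in electronic energy in the gas phase, raises the barrier, counted from the separated molecules, by 6.5 kcal/mol.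

Where does the step lead? The path ends with a reaction energy that comes to -20.0 kcal/mol in electronic energy between the minima at the two ends of the path at B3LYP-D3(BJ)/def2-SVP in the gas phase. Its ends also give a reaction energy that comes to -23.1 kcal/mol in electronic energy between the minima at the two ends of the path at ωB97M-V/def2-TZVP//B3LYP-D3(BJ)/def2-SVP in the gas phase. The two sides show a reaction energy that comes to -28.4 kcal/mol in electronic energy between the separate, relaxed molecules of the two sides at ωB97M-V/def2-TZVP//B3LYP-D3(BJ)/def2-SVP in the gas phase. The blind forecast of -27.0 kcal/mol for the reaction energy in electronic energy between the separate, relaxed molecules of the two sides at ωB97M-V/def2-TZVP//B3LYP-D3(BJ)/def2-SVP in the gas phase turned out 1.4 kcal/mol too high, which counts as a hit.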